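Begin at the reactant end of the path, before any bond has started to change, and read the step as it is drawn: `C[C:3]#[N+:7][CH2-:1].C[N:2](C)/[CH:5]=[CH:4]/C=O>>C[C:3]1=[N:7][CH2:1][C@@H:4](C=O)[C@@H:5]1[N:2](C)C`. As drawn, from left to right, this step is a 1,3-dipolar cycloaddition of a nitrile ylide to an alkene.

What do you have at this end? Two separate molecules. Take the ylide first, `C[C:3]#[N+:7][CH2-:1]`. Three of its atoms are in play. C1 is a methylene end with a formal negative charge, N7 carries a formal positive charge, and C3 is drawn triply bonded to N7. What else sits on this chain? One methyl group, on C3. C1 carries its two hydrogens and is otherwise attached to N7 alone.

Now the alkene, `C[N:2](C)/[CH:5]=[CH:4]/C=O`. Its double bond joins C5 and C4, and each of these carbons bears one hydrogen and one group. On C5 you find the dimethylamino group, attached through N2. On C4 you find the formyl group. So one alkene carbon carries a nitrogen and its neighbour carries a carbonyl carbon.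

Which bonds must form? Two of them. C3-C5 forms, and C1-C4 forms. Look at what this joins: the methyl-bearing carbon of the ylide meets the carbon with the dimethylamino group, and the methylene end meets the carbon with the formyl group. C5-C4 drops to a single bond. Between the two ends of the path lies a saddle point, and in the transition state there the formyl group is s-cis to the reacting C5-C4 double bond.

What stands at the product end? It is `C[C:3]1=[N:7][CH2:1][C@@H:4](C=O)[C@@H:5]1[N:2](C)C`. Walk round the new ring: C3, N7, C1, C4, C5 and back to C3. That makes a five-membered ring. C3 and N7 are now drawn with a double bond between them, and the formal charges of the ylide are gone. Every group has stayed on its carbon: the methyl group on C3, the dimethylamino group on C5 and the formyl group on C4. C4 and C5 are drawn as stereocentres, each still with its one hydrogen, and they stand side by side in the ring. C1 remains a methylene group, now placed between N7 and C4.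

A bond's progress is the share made of its change in Wiberg bond order from end to end of the path; the energies, electronic, in the gas phase, at B3LYP-D3(BJ)/def2-SVP, count from the complex of the two partners. 11.1 kcal/mol up to the saddle point, -45.4 kcal/mol from end to end of the path. The saddle point in numbers: C3-C5 2.17 Å (bond order 0.36) and C1-C4 2.62 Å (bond order 0.19). At the saddle point the two forming bonds have come 29% of their way on the mean; its class, 166 steps computed alike, has a median of 23%, with eight of ten from 17% to 27%: this step lies over the upper end of that span. Halved at the median of their reaction energies, -61.9 kcal/mol, these steps show a median of 22% at the saddle points of the more downhill half and of 24% in the other half: in this class the bonds have come less far at the saddle points of the more downhill steps; this step is of the less downhill half. Three classes computed alike, in the order of their median reaction energies, each with that median and with the median of how far the bonds have come at its saddle points: this step's own class, 166 steps: -61.9 kcal/mol, 23%; 614 steps of the kind a hetero-Diels-Alder reaction of a diene with a heterodienophile: -15.4 kcal/mol, 43%; 210 steps of the kind an electrocyclic ring opening of a cyclobutene: -9.5 kcal/mol, 45%. A next step of this step's class has 6 points to allow for around the class's median: eight of ten or more of its steps keep within that; less far the more downhill that next step is. With the geometries unchanged, a better level, ωB97M-V/def2-TZVP, gives this step a reaction energy of -57.1 kcal/mol. At ωB97M-V/def2-TZVP the median reaction energy for this step's class would be about -70 kcal/mol in place of -61.9 kcal/mol.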